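On seeing the two structures, the forecaster thought of a ring closure in which a four-carbon chain adds across one double bond. The whole change is `Br/[CH:1]=[CH:5]/[CH:9]=[CH2:8].N#C/[CH:3]=[CH:6]\C#N>>N#C[C@H:3]1[CH2:8][CH:9]=[CH:5][C@@H:1](Br)[C@H:6]1C#N`. To fix the names, partner A is `[CH2:8]=[CH:9]/[CH:5]=[CH:1]/Br`, which bears C1, C5, C8 and C9, and partner B is `N#C/[CH:3]=[CH:6]\C#N`, which bears C3 and C6. Partner A carries a bromine on C1 and nothing but hydrogens on its other end, C8. Partner B has a cyano group on each of C3 and C6, both on the same side of its double bond. As drawn, C8-C3 forms and C1-C6 forms, and the product is a six-membered carbon ring. The middle bond of the chain, C9-C5, rises to a double bond. C8-C9 drops to a single bond, C5-C1 drops to a single bond, and C3-C6 drops to a single bond. The transition state examined is the endo one, with the reacting atoms in a ring of six.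

The forecaster reasoned that the two cyano groups would make the double bond hungry for electrons and that this should bring the barrier under that of a plain, unsubstituted pair. The bromine was thought to pull both ways. It should give some electron density into the chain, the forecaster argued, but it should also get in the way at C1. The forecaster concluded that the net effect of the halogen on the barrier would be minor.

On the two new bonds, the forecaster reasoned that a symmetric two-carbon piece could not make them unequal, so any difference should come from the four-carbon chain. Donation from bromine was expected to push electron density toward the free end. The forecaster therefore expected the contact at C8 to be the tighter of the two and the contact at the bromine-bearing carbon to be the longer one.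

As for where the saddle point lies, the forecaster argued that trading two pi bonds for two sigma bonds should release plenty of energy. It reasoned that the saddle point should for that reason look like the starting materials, with both new contacts still stretched.

Now to the calculation, geometry before energy. According to it, the path runs in one stage. At the unsubstituted end, the optimised saddle point has a C8-C3 distance of 2.17 Å at the transition state. For this contact, the forecast of 2.20 Å for C8-C3 was 0.03 Å too long, which counts as a hit. At the bromine end, the same structure shows a C1-C6 distance of 2.32 Å. The forecast of 2.35 Å for C1-C6 was 0.03 Å too long, which counts as a hit. For scale, the finished ring has a C8-C3 distance of 1.54 Å at the product end of the path and a C1-C6 distance of 1.54 Å.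

Distances tell only part of how much bonding is there, and a bond-order count tells the rest. A word on terms: by bond order is meant the Wiberg bond order in the IAO basis, by charge the IAO charge, at B3LYP-D3(BJ)/def2-SVP. By that count, C8-C3 has covered 40% of the way to its product bond order at the transition state, and C1-C6 has covered 32% of the way to its product bond order. Across the pair, on average the two forming bonds stand at 36% of their change in bond order. Regarding the position of the saddle point on the path, the blind forecast that the transition state would be early holds: the saddle point is early.

Electrons also move between the two molecules on the way up. The charge analysis finds that partner A has given up 0.18 e of charge at the transition state, and partner B has taken up 0.18 e of charge at the transition state. The frontier orbitals belong beside this: the gap from the HOMO of partner A to the LUMO of partner B at B3LYP-D3(BJ)/def2-SVP, 3.3 eV, is smaller than the gap from the HOMO of partner B to the LUMO of partner A at B3LYP-D3(BJ)/def2-SVP, 7.2 eV.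

That leaves the energies. On conventions, what follows is enthalpy at ωB97M-V/def2-TZVP on geometries from B3LYP-D3(BJ)/def2-SVP in the gas phase wherever nothing else is named, with each barrier counted from the separated molecules. The ring closure comes with a reaction energy in enthalpy between the separate, relaxed molecules of the two sides at ωB97M-V/def2-TZVP//B3LYP-D3(BJ)/def2-SVP in the gas phase that comes to -43.2 kcal/mol. The price of reaching the saddle point can be split into bending each molecule into shape and what they get back from each other: the 19.7 kcal/mol of electronic energy to distort partner A, the 11.5 kcal/mol of electronic energy to distort partner B and the electronic interaction energy of -18.9 kcal/mol between them add up to the barrier of 12.3 kcal/mol in electronic energy above the separated molecules at B3LYP-D3(BJ)/def2-SVP in the gas phase. The height of the climb depends on the functional, and two cheaper treatments come before the reference one. One of them yields a 13.1 kcal/mol barrier in enthalpy above the separated molecules at B3LYP-D3(BJ)/def2-SVP in the gas phase. Another yields a 20.7 kcal/mol barrier in enthalpy above the separated molecules at ωB97X-D/def2-TZVP//B3LYP-D3(BJ)/def2-SVP in the gas phase. The reference treatment arrives at a 19.0 kcal/mol barrier in enthalpy above the separated molecules at ωB97M-V/def2-TZVP//B3LYP-D3(BJ)/def2-SVP in the gas phase. Against that number, the blind forecast of 17.5 kcal/mol for the barrier in enthalpy above the separated molecules at ωB97M-V/def2-TZVP//B3LYP-D3(BJ)/def2-SVP in the gas phase was 1.5 kcal/mol too low, which counts as a hit.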